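Three bonds have to be made or broken, and the labels in the drawing name their carbon atoms, with each hydrogen named after the carbon it starts on: `C[C:6]1=[C:9](c2ccc(F)cc2)[CH2:5][CH:1]=[CH:3][CH2:7]1>>C[c:6]1[c:9](-c2ccc(F)cc2)[cH:5][cH:1][cH:3][cH:7]1.[H][H]`. As drawn, from left to right, this step is a loss of dihydrogen from a cyclohexa-1,4-diene to an arene. H5-H7 forms, while C5-H5 and C7-H7 break. The reactant is a six-membered carbon ring with two double bonds, C9-C6 and C3-C1. C5 and C7 are its two methylene carbons, with two ring atoms between them on either way round the ring. C5 carries H5 and one further hydrogen, and C7 carries H7 and one further hydrogen. C9, the ring neighbour of C5, bears a para-fluorophenyl group. C6, the ring neighbour of C7, bears a methyl group. C1 and C3 carry one hydrogen each. H5 and H7 leave as one molecule of dihydrogen. The other product is a biaryl, with the methyl group and the para-fluorophenyl group on neighbouring ring atoms. C5-C9, C5-C1, C6-C7 and C7-C3 are single bonds in the reactant and gain double-bond character in the arene. C9-C6 and C3-C1 are double bonds in the reactant and become arene ring bonds. Every structure stays as optimised in the gas phase; a solvent model changes the energy alone; the zero of every barrier is the reactant at its lowest located minimum; every barrier here is an electronic energy at B3LYP-D3(BJ)/def2-SVP. For this step the calculation gives a barrier of 45.3 kcal/mol in the gas phase and of 44.9 kcal/mol in a conductor-like polarizable continuum model of acetonitrile; that makes a shift of -0.4 kcal/mol. Looking at all 117 counted steps of this class, the shifts centre on a median of -0.3 kcal/mol, with eight of ten inside -0.5 kcal/mol to -0.1 kcal/mol; this step belongs to those counted and lies within that span. If a further step of this class is in question, the estimate of the barrier in the conductor-like model of acetonitrile is the value in the gas phase less 0.3 kcal/mol, in most cases within 0.2 kcal/mol (so far does the span reach from its median); the margin is on the shift alone, not on how true the continuum model is; more than half of the median shift is margin here (0.2 kcal/mol of 0.3 kcal/mol): the direction carries to a further step, the size much less so. Carried out on this step, the rule gives 45.3 kcal/mol less 0.3 kcal/mol, that is 45.0 kcal/mol, and the calculation in the conductor-like model of acetonitrile has 44.9 kcal/mol, and that leaves 0.1 kcal/mol, inside the margin; the barrier in the gas phase, left as it is, lies 0.4 kcal/mol from the value computed in the conductor-like model of acetonitrile.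

How often such an estimate holds was counted on some computed cases of the class; for further cases it may hold less often.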